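The question is which bonds change in the step below, how high its barrier is, and what margin to keep on a further step of its class. The drawn reaction, `C/C(c1ccccn1)=[C:9]1\[CH2:6][C:5](=O)[O:8]1>>CC(c1ccccn1)=[C:9]=[CH2:6].O=[C:5]=[O:8]`, carries a methyl group and a pyridine ring, attached through the ring carbon next to its nitrogen, on the alkene carbon double-bonded to C9. The step drawn here, read from left to right, is a loss of carbon dioxide from a 4-alkylidene beta-lactone to an allene. The reactant holds a four-membered ring. That ring runs from C9 through the methylene carbon C6 and the carbonyl carbon C5 to the ring oxygen O8, which is bonded to C9. C9 bears no hydrogen, C6 bears two hydrogens, and C5 bears the carbonyl oxygen as well as O8. Two ring bonds break, C6-C5 and O8-C9, and these two share no atom. C6-C9 rises to a double bond: in `[CH2:6]=[C:9]=C(C)c1ccccn1`, C6 is a methylene end and C9 bears two double bonds. C5-O8 rises to a double bond: in `O=[C:5]=[O:8]`, C5 bears two double-bonded oxygens. The two barriers are taken from the reactant at its lowest located minimum; one level serves throughout, B3LYP-D3(BJ)/def2-SVP in the gas phase, for geometries and harmonic frequencies too; in this class one molecule passes through the saddle point. The energy that vibrations keep at absolute zero, the zero-point energy, differs between starting point and saddle point: that difference is added to the electronic barrier. This step's barrier: 47.8 kcal/mol in electronic energy, 44.9 kcal/mol with zero-point energy; the correction is -2.9 kcal/mol. Among 60 steps of this class the correction runs from -3.3 kcal/mol to -2.7 kcal/mol in four cases of five, with -3.0 kcal/mol as its median; the step told here lies inside that range. Taking 3.0 kcal/mol off the electronic barrier of each of these steps gave the one with zero-point energy to within 0.3 kcal/mol in at least four cases in five: the margin to keep. What the median correction gives here, 44.8 kcal/mol, misses the computed 44.9 kcal/mol by 0.1 kcal/mol: inside the margin.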